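The 4-chlorophenyl member: `C=C/[CH:1]=[CH:4]\[CH:8]=[CH:5]/[CH2:6]c1ccc(Cl)cc1>>C=C[CH2:1]/[CH:4]=[CH:8]\[CH:5]=[CH:6]\c1ccc(Cl)cc1`. The cyclobutyl member: `C=C/[CH:1]=[CH:4]\[CH:8]=[CH:5]/[CH2:6]C1CCC1>>C=C[CH2:1]/[CH:4]=[CH:8]\[CH:5]=[CH:6]\C1CCC1`. As drawn, from left to right, either reaction is a [1,5]-sigmatropic hydrogen shift.

Both reactions share one open chain of seven carbons with three conjugated double bonds. Read from its terminal vinyl group, the chain runs on through C1, C4, C8 and C5 to C6, with a double bond between C1 and C4 and another between C8 and C5, both drawn cis. C6 is a saturated carbon that bears H6, a second hydrogen and the varied group. In both reactions H6-C6 breaks and H6-C1 forms, which carries H6 from one end of the reacting stretch to the other. In the same step, C6-C5 and C8-C4 each rise to a double bond, while C5-C8 and C4-C1 each drop to a single bond. The one group that differs sits directly on C6, an atom that loses a bond. In the 4-chlorophenyl member it is a benzene ring with chlorine para to the chain; in the cyclobutyl member it is a saturated four-membered carbon ring. Each product keeps the vinyl group, now attached to C1 as a methylene carbon. Beyond C1 stands a conjugated diene, with C8-C4 drawn cis and C6-C5 drawn trans, and the varied group sits on its terminal carbon, C6.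

The two barriers have the same kind of zero: the reactant at its lowest located minimum; no lower barrier is named where the two lie within 1.0 kcal/mol; electronic energy and the level B3LYP-D3(BJ)/def2-SVP apply to every barrier here; the geometries come from the gas phase for both media. In the gas phase one finds a barrier of 35.9 kcal/mol for the 4-chlorophenyl member and of 39.7 kcal/mol for the cyclobutyl member, a gap of 3.8 kcal/mol with the 4-chlorophenyl member as the lower. In a conductor-like polarizable continuum model of toluene the barrier is 36.4 kcal/mol for the 4-chlorophenyl member and 40.2 kcal/mol for the cyclobutyl member; the gap is 3.8 kcal/mol, and the lower barrier is the 4-chlorophenyl member's. With the change of medium the 4-chlorophenyl member's barrier moves by +0.5 kcal/mol and the cyclobutyl member's by +0.5 kcal/mol; the gap, the cyclobutyl member's barrier less the 4-chlorophenyl member's, stays at +3.8 kcal/mol: unchanged to the tenth. For the 243 pairs counted in this class, which 139 reactions make up, a gap moves by 0.1 kcal/mol in the median where a barrier moves by 0.3 kcal/mol (sizes alone), and by 0.2 kcal/mol or less in eight pairs of ten; 113 of the pairs have a gap that is called in the gas phase: in the conductor-like model of toluene the order is kept in 109 of these, turned round in none and too close to call in 4; this pair is one of those counted. For a further pair of this class, the estimate of the gap in the conductor-like model of toluene is the gap in the gas phase, to within 0.2 kcal/mol in eight cases of ten; against a gap's 0.1 kcal/mol, a barrier's own median move is 0.3 kcal/mol: twice as much or more; what is counted is what the change of medium does to a pair's gap, not the error of the continuum model. This pair's own move of the gap, 0.0 kcal/mol, lies within the 0.2 kcal/mol that covers eight cases of ten; the 4-chlorophenyl member has the lower barrier in the gas phase and in the conductor-like model of toluene alike: the order holds.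

How often such an estimate holds was counted on some computed cases of the class; for further cases it may hold less often.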